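`Fc1cccc([C@H:9]2[CH:4]=[CH:6][CH:3]=[CH:8]2)c1`

Two bonds carry this step: H9-C9 breaks and H9-C8 forms. Everything else is a matter of where the double bonds are drawn. The reactant `Fc1cccc([C@H:9]2[CH:4]=[CH:6][CH:3]=[CH:8]2)c1` holds H9 on C9, the ring carbon that also bears the fluorophenyl group. The product `Fc1cccc([C:9]2=[CH:4][CH:6]=[CH:3][CH2:8]2)c1` holds the former H9 on C8, the ring neighbour of C9. In the same step C9-C4 rises to a double bond and C4-C6 drops to a single bond. Likewise C6-C3 rises to a double bond and C3-C8 drops to a single bond. The five-membered carbon ring stays closed throughout, and the fluorophenyl group stays on C9.

What has to be known before a barrier can be quoted at all? The convention, to begin with: the level is B3LYP-D3(BJ)/def2-SVP in the gas phase and the energies are given in electronic energy, unless something else is named; a barrier is counted from the reactant at its lowest located minimum. The saddle point and the minima on both sides were optimised there, and every other level is a single point on those structures.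

How high, then, is the climb for moving H9 from C9 to C8? At the geometry's own level the answer is a barrier in electronic energy above the reactant at its lowest located minimum at B3LYP-D3(BJ)/def2-SVP in the gas phase that comes to 23.1 kcal/mol. And where does the product lie against the reactant? The same treatment returns a -7.6 kcal/mol reaction energy in electronic energy between the separate, relaxed molecules of the two sides at B3LYP-D3(BJ)/def2-SVP in the gas phase.

A sceptic asks next how firmly that barrier is tied to the level that produced it. Take the levels named after the same functional as a start. One of them yields a barrier in electronic energy above the reactant at its lowest located minimum at B3LYP/6-31G(d)//B3LYP-D3(BJ)/def2-SVP in the gas phase that comes to 24.9 kcal/mol. As for the shift, going from B3LYP-D3(BJ)/def2-SVP to B3LYP/6-31G(d)//B3LYP-D3(BJ)/def2-SVP, in electronic energy in the gas phase, raises the barrier, counted from the reactant at its lowest located minimum, by 1.8 kcal/mol. Its energy of reaction appears as a -8.1 kcal/mol reaction energy in electronic energy between the separate, relaxed molecules of the two sides at B3LYP/6-31G(d)//B3LYP-D3(BJ)/def2-SVP in the gas phase.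

What does the triple-zeta single point say? It brings a barrier in electronic energy above the reactant at its lowest located minimum at B3LYP-D3(BJ)/def2-TZVP//B3LYP-D3(BJ)/def2-SVP in the gas phase that comes to 24.4 kcal/mol. Set against the starting level, going from B3LYP-D3(BJ)/def2-SVP to B3LYP-D3(BJ)/def2-TZVP//B3LYP-D3(BJ)/def2-SVP, in electronic energy in the gas phase, raises the barrier, counted from the reactant at its lowest located minimum, by 1.3 kcal/mol. For the two sides it has a -6.9 kcal/mol reaction energy in electronic energy between the separate, relaxed molecules of the two sides at B3LYP-D3(BJ)/def2-TZVP//B3LYP-D3(BJ)/def2-SVP in the gas phase.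

Now the levels with other names. One of them supplies a barrier in electronic energy above the reactant at its lowest located minimum at PBE0-D3(BJ)/def2-TZVP//B3LYP-D3(BJ)/def2-SVP in the gas phase that comes to 21.3 kcal/mol. Here going from B3LYP-D3(BJ)/def2-SVP to PBE0-D3(BJ)/def2-TZVP//B3LYP-D3(BJ)/def2-SVP, in electronic energy in the gas phase, lowers the barrier, counted from the reactant at its lowest located minimum, by 1.8 kcal/mol. The remaining level comes with a barrier in electronic energy above the reactant at its lowest located minimum at M06-2X/6-311+G(d,p)//B3LYP-D3(BJ)/def2-SVP in the gas phase that comes to 23.5 kcal/mol. Its reaction energy is a -5.3 kcal/mol reaction energy in electronic energy between the separate, relaxed molecules of the two sides at M06-2X/6-311+G(d,p)//B3LYP-D3(BJ)/def2-SVP in the gas phase. For the barrier, going from B3LYP-D3(BJ)/def2-SVP to M06-2X/6-311+G(d,p)//B3LYP-D3(BJ)/def2-SVP, in electronic energy in the gas phase, moves the barrier, counted from the reactant at its lowest located minimum, by 0.4 kcal/mol, which counts as about the same.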